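The forecaster could see the two structures, the bonds that change, the level and the medium; it could see no calculated energy, length or bond order. The structures come first. Partner A is `C=[C:9]1C[C:1]1(N)[NH2:4]`, which bears C1, N4, H4 and C9, and partner B is `[H]/[N:3]=[N:2]\[H]`, which bears N2 and N3. In partner A, C1 and C9 are joined in a three-membered ring closed by a methylene carbon. C1 carries two amino groups, and N4 with its H4 belongs to one of them. C9 carries an exocyclic methylene end. Partner B is two nitrogens joined by a double bond, each with one hydrogen. Across the step, C1-C9 breaks and N2-C9 forms, while N4-H4 breaks and N3-H4 forms. C1-N4 rises to a double bond and N2-N3 drops to a single bond. The reacting atoms form a ring of six atoms at the transition state.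

What does that leave open? The height of the climb and the look of the saddle point. The forecaster pictured a concerted group transfer of the ene type. The forecaster reasoned that the amino groups on C1 and the methylene end on C9 should ease the cleavage of C1-C9. It thought that the bond breaking and the hydrogen transfer should be well coupled. The forecaster argued that a covalent carbon-carbon bond must still be largely broken and that a neutral partner must enter a cyclic geometry; it inferred a barrier from these costs. In the forecaster's view, C1-C9 should be stretched at the saddle point and N2-C9 should be still long. It concluded that the transition state would be central.

What has to be settled first is the energy. The level is M06-2X/def2-TZVP//B3LYP-D3(BJ)/def2-SVP in the gas phase and the energies are given in electronic energy, unless something else is named; a barrier is counted from the complex of the two partners. What does the saddle point cost each partner, and what does their interaction pay back? The 39.2 kcal/mol of electronic energy to distort partner A, the 1.9 kcal/mol of electronic energy to distort partner B and the electronic interaction energy of -26.7 kcal/mol between them add up to the barrier of 14.4 kcal/mol in electronic energy above the separated molecules at B3LYP-D3(BJ)/def2-SVP in the gas phase. Which height does the step present to the complex of the partners? The calculation gives a barrier of 29.9 kcal/mol in electronic energy above the complex of the two partners at M06-2X/def2-TZVP//B3LYP-D3(BJ)/def2-SVP in the gas phase. The blind forecast of 28.0 kcal/mol for the barrier in electronic energy above the complex of the two partners at M06-2X/def2-TZVP//B3LYP-D3(BJ)/def2-SVP in the gas phase lies 1.9 kcal/mol under the calculated value and counts as a hit.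

Next come the lengths, and the ring bond is the one to ask about. Along the path the calculation has C1-C9 measuring 1.50 Å at the reactant end of the path and C1-C9 measuring 2.19 Å at the transition state. The forecast of 2.05 Å for C1-C9 is 0.14 Å shorter than the calculated value and counts as a hit. What of the bond that forms at C9? The optimised structures have N2-C9 measuring 1.39 Å at the product end of the path and N2-C9 measuring 2.42 Å at the transition state. The forecast of 2.10 Å for N2-C9 is 0.32 Å shorter than the calculated value. And the hydrogen between N4 and N3? The same structures have N4-H4 measuring 1.02 Å at the reactant end of the path and N4-H4 measuring 1.07 Å at the transition state, beside N3-H4 measuring 1.72 Å.

Lengths of four different bonds sit on no common scale, and one is needed. By bond order is meant the Wiberg bond order in the IAO basis, by charge the IAO charge, at B3LYP-D3(BJ)/def2-SVP. Which way does charge pass between the partners? Partner A has given up 0.21 e of charge at the transition state, and partner B has taken up 0.21 e of charge at the transition state. What do the frontier orbitals say of the two directions? The gap from the HOMO of partner B to the LUMO of partner A at B3LYP-D3(BJ)/def2-SVP, 6.6 eV, is larger than the gap from the HOMO of partner A to the LUMO of partner B at B3LYP-D3(BJ)/def2-SVP, 4.3 eV.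

How far has each bond come? For the two bonds at C9, C1-C9 has covered 80% of the way to its product bond order at the transition state, and N2-C9 has covered 25% of the way to its product bond order. At the hydrogen, N4-H4 has covered 18% of the way to its product bond order, and N3-H4 has covered 16% of the way to its product bond order. The cleavage of C1-C9 runs ahead of the hydrogen transfer, so the two are less closely coupled than the forecaster expected. The bonds that change order appear as C1-N4 with a bond order of 1.36 and N2-N3 with a bond order of 1.69. On average the four forming and breaking bonds stand at 35% of their change in bond order. The calculation assigns a synchronicity of 0.57 at the transition state. The blind forecast that the transition state would be central does not hold: the saddle point is early.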